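What changes in this molecule, atom by atom, and how high is the barrier of the step?

Good question, and the drawing is the place to start, with the groups on each reacting atom: `N#C[C:1]1(C#N)[CH2:7][N:6]1c1ccc(-c2cccnc2)cc1>>N#C[C-:1](C#N)[N+:6](c1ccc(-c2cccnc2)cc1)=[CH2:7]`. The step drawn here, read from left to right, is a ring opening of an aziridine to an azomethine ylide.

Take the reactant group by group. It holds a three-membered ring made of one nitrogen and two carbons. By their labels these ring atoms are N6, C1 and C7. C1 carries two cyano groups and no hydrogen, and its other two neighbours are C7 and N6. C7 is a methylene carbon with two hydrogens, and it is bonded to C1 and N6. N6 has no hydrogen either: besides its two ring neighbours it carries a benzene ring. That benzene ring bears a pyridine ring at the para position, and the pyridine is joined through the carbon next but one to its own nitrogen.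

Now set the two sides of the drawing against each other. One bond breaks: C1-C7 is lost, and with it the three-membered ring. N6-C7 rises to a double bond. What is new in the product is an open chain of three atoms, with C7 as a methylene end doubly bonded to N6. N6 now bears a formal positive charge and keeps its benzene ring. C1 now bears a formal negative charge and keeps its two cyano groups. The two formal charges balance, and the molecule as drawn is neutral on both sides.

Counted from the reactant at its lowest located minimum: electronic energies, gas phase, geometries from B3LYP-D3(BJ)/def2-SVP throughout. +0.6 kcal/mol: by so much this step's barrier moves from B3LYP-D3(BJ)/def2-SVP, 24.5 kcal/mol, to B3LYP-D3(BJ)/def2-TZVP, 25.1 kcal/mol. Over 57 steps of the class, computed alike, that change has a median of +0.6 kcal/mol; its middle eight tenths run from 0.0 kcal/mol to +0.6 kcal/mol: this step lies at the upper edge of that span. In eight of ten or more of these steps the class's median, added to the barrier at B3LYP-D3(BJ)/def2-SVP, gave the barrier at B3LYP-D3(BJ)/def2-TZVP to within 0.6 kcal/mol: on a next step of the class computed alike allow for that much. For this step the sum is 25.1 kcal/mol and the barrier at B3LYP-D3(BJ)/def2-TZVP 25.1 kcal/mol: 0.0 kcal/mol apart, within the allowance. B3LYP-D3(BJ)/def2-TZVP puts this step's barrier too low: on the same geometries ωB97M-V/def2-TZVP gives 32.6 kcal/mol.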